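What does it take for a methanol molecule to shift a proton on this substrate, and what does the transition state look like?

Let us take the drawn structures slowly, one side at a time: `[c:5]1(=[O:4])[nH:3]c(nc2n(cnc12)[C@H]1C[C@@H]([C@@](C#C)(CO)O1)O)N.C[OH:2]>>O1[C@@]([C@H](C[C@@H]1n1c2c(nc1)[c:5]([n:3]c(n2)N)[OH:4])O)(CO)C#C.C[OH:2]`. The substrate on the left is a pair of fused rings, one of five atoms and one of six, bonded through a ring nitrogen to a five-membered sugar ring. That sugar ring carries an ethynyl group, a hydroxymethyl group and a hydroxyl group. In the fused pair, N3 bears H3 and is bonded to C5, and C5 bears O4 as a carbonyl oxygen. The ring carbon on the other side of N3 bears an amino group. The methanol holds H2 on O2. On the right, O4 bears the former H2, N3 has lost its hydrogen, and O2 bears the former H3. So the O4-H2 and H3-O2 bonds form, while the N3-H3 and H2-O2 bonds break. C5-O4 becomes a single bond.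

The change drawn is a proton shift from a nitrogen to the oxygen of the carbonyl group beside it, with methanol carrying the proton.

Before any number, let us follow a forecast. The forecaster was shown the structures, the bonds that change, the method and what was asked, but no number. The forecaster pictured methanol as a bridge between O4 and N3. It expected both protons to shift in one concerted motion. It reasoned that near-linear proton transfers through that bridge should lower the barrier. It expected disruption of the amide group to cost energy. The forecaster judged that simple amides would need somewhat more and pyridone-type rings somewhat less, and that this barrier should lie between the two. The forecaster reasoned that the carbonyl oxygen was the basic site. It expected H2 to move first, toward O4. It thought H2 should stand closer to O4 than to O2. It expected O4-H2 to be nearly formed and H2-O2 to be stretched.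

Now to the calculation.

OrbMol v2 (a neural network potential) gave energies and geometries. The potential was trained to match ωB97M-V/def2-TZVPD. Every electronic energy holds a correction from a small network taught on like steps at the potential's target DFT level.

Barriers are counted from the partners' complex, in gas-phase electronic energy.

This step has a barrier of 14.4 kcal/mol. The blind guess of 16.0 kcal/mol for the barrier proved 1.6 kcal/mol too high. The step also has an energy change of 1.5 kcal/mol from start to end of the path, the products staying together as one complex. The barrier is counted from a single arrangement and conformer of the partners, and a lower one may exist.

Next, the geometry. For the bonds that break, the computation gives N3-H3 at 1.02 Å at the reactant end and an H2-O2 distance of 0.98 Å at the path's reactant end. The bonds that form come to an H3-O2 distance of 0.98 Å at the product end and an O4-H2 distance of 0.99 Å at the path's end.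

Bond orders are Wiberg values, computed with GFN2-xTB. For H3, the transition state has N3-H3 with a bond order of 0.39 at the saddle point and H3-O2 with a bond order of 0.48. For H2, the same structure has H2-O2 with a bond order of 0.46 and O4-H2 with a bond order of 0.37. The carbonyl group shows C5-O4 with a bond order of 1.40.

Then the distances at the transition state. H3 shows N3-H3 measuring 1.31 Å at the saddle and an H3-O2 distance of 1.19 Å at the saddle. In the drawing H2 belongs to O2 on the left and to O4 on the right. The computed saddle point shows O4-H2 of length 1.26 Å. The guess of 1.13 Å for O4-H2 was 0.13 Å too short. Toward O2, H2 shows H2-O2 at 1.18 Å at the saddle. The forecast of 1.30 Å for H2-O2 ended up 0.12 Å too long. The guess that H2 would move first did not hold: at the saddle it still stands closer to O2 than to O4, and H3 is further transferred. Zero-point energy is missing from the electronic energies, and a hydrogen moves in this step.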